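`CC[C@@H](C)[NH:8][CH:5]=O`

Each of the nine reactants is a formamide: C5 carries H5 and a doubly bonded oxygen, N8 carries H8, and a carbon-bound group completes the valence of N8. That group is the one thing that varies. The sec-butyl member, `CC[C@@H](C)[NH:8][CH:5]=O`, can serve to fix the labels. The reaction common to all is, for that member, `CC[C@@H](C)[NH:8][CH:5]=O>>CC[C@@H](C)[N:8]=[C:5]=O.[H][H]`. In each member H8-H5 forms, C5-H5 breaks, N8-H8 breaks, and N8-C5 rises to a double bond. One bond forms and two break, and the products are an isocyanate, here `CC[C@@H](C)[N:8]=[C:5]=O`, and molecular hydrogen, `[H][H]`. At the transition state the reacting atoms form a ring of four atoms: H5, C5, N8 and H8.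

The varied group stands directly on N8, one of those four ring atoms, and C5 keeps the same two substituents throughout. The carbon bonded to N8 comes in two kinds as drawn. In the sec-butyl, isopropyl, cyclopropyl and 1-hydroxypropan-2-yl members it is a methine carbon bearing two other carbons. In the 2-oxoethyl, 2-hydroxyethyl, 2-hydroxypropyl, but-3-ynyl and propargyl members it is a methylene carbon bearing one other carbon.

A second grouping goes by what lies beyond that carbon. The sec-butyl, isopropyl and cyclopropyl groups hold carbon and hydrogen alone, with no multiple bond. The 2-hydroxyethyl, 2-hydroxypropyl and 1-hydroxypropan-2-yl groups all place a hydroxyl group on the second carbon counted from N8. In the 2-oxoethyl member, `O=CCNC=O`, that second carbon is a carbonyl carbon. The propargyl member, `C#CCNC=O`, has its triple bond start at the second carbon, and the but-3-ynyl member, `C#CCCNC=O`, has it start at the third.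

The drawings leave two matters open. How high is the barrier to this four-membered ring, and how far does it shift from one group to another?

For the energies, what follows is electronic energy at ωB97M-V/def2-TZVP on geometries from B3LYP-D3(BJ)/def2-SVP in the gas phase wherever nothing else is named, with each barrier counted from the minimum at the reactant end of the path. A methine member and a carbonyl member make a natural opening pair: the barrier in electronic energy above the minimum at the reactant end of the path at ωB97M-V/def2-TZVP//B3LYP-D3(BJ)/def2-SVP in the gas phase for the sec-butyl member, 84.0 kcal/mol, is lower than that for the 2-oxoethyl member, 87.1 kcal/mol. The two hydroxyl members with a methylene carbon on N8 come next: the barrier in electronic energy above the minimum at the reactant end of the path at ωB97M-V/def2-TZVP//B3LYP-D3(BJ)/def2-SVP in the gas phase for the 2-hydroxyethyl member, 86.0 kcal/mol, and that for the 2-hydroxypropyl member, 86.4 kcal/mol, are about the same. Among the groups of carbon and hydrogen alone, the barrier in electronic energy above the minimum at the reactant end of the path at ωB97M-V/def2-TZVP//B3LYP-D3(BJ)/def2-SVP in the gas phase for the isopropyl member, 84.2 kcal/mol, and that for the cyclopropyl member, 84.1 kcal/mol, are about the same. An alkyne member and the hydroxyl member with a methine carbon on N8 make the following pair: the barrier in electronic energy above the minimum at the reactant end of the path at ωB97M-V/def2-TZVP//B3LYP-D3(BJ)/def2-SVP in the gas phase for the but-3-ynyl member, 86.2 kcal/mol, and that for the 1-hydroxypropan-2-yl member, 85.7 kcal/mol, are about the same. For the remaining alkyne member the calculation arrives at an 85.1 kcal/mol barrier in electronic energy above the minimum at the reactant end of the path at ωB97M-V/def2-TZVP//B3LYP-D3(BJ)/def2-SVP in the gas phase for the propargyl member. These barriers span a range of 3.1 kcal/mol between the lowest and the highest value of the barrier in electronic energy above the minimum at the reactant end of the path at ωB97M-V/def2-TZVP//B3LYP-D3(BJ)/def2-SVP in the gas phase in the series.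

What does the saddle point itself look like? Turning to its bonds, bond orders are Wiberg bond orders in the IAO basis, at B3LYP-D3(BJ)/def2-SVP. The transition state is central in all nine members. The three forming and breaking bonds have made 52% of their change in bond order on average at the transition state of the sec-butyl member. That optimised structure has 1.01 Å for H8-H5 and 1.53 Å for C5-H5 and 1.37 Å for N8-H8, and it has a synchronicity of 0.84 at the transition state of the sec-butyl member. How do the three bonds stand relative to one another? N8-H8 and C5-H5 are about equally far along at the transition state of the sec-butyl member, and at the transition state of the sec-butyl member, C5-H5 is further along than H8-H5.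

The 2-hydroxyethyl member offers a view with a hydroxyl group in the chain. Its saddle point has 0.99 Å for H8-H5 and 1.50 Å for C5-H5 and 1.41 Å for N8-H8 at the transition state of the 2-hydroxyethyl member, along with a synchronicity of 0.83 at the transition state of the 2-hydroxyethyl member. There, at the transition state of the 2-hydroxyethyl member, N8-H8 is further along than H8-H5. The 2-oxoethyl member, with its carbonyl group on the second carbon, has 1.00 Å for H8-H5 and 1.50 Å for C5-H5 and 1.39 Å for N8-H8 at the transition state of the 2-oxoethyl member. N8-H8 and C5-H5 are about equally far along at the transition state of the 2-oxoethyl member.

One quantity remains to be set out, the energy between the two ends of each path. Every member ends as two molecules, an isocyanate and molecular hydrogen. In rising order of the reaction energy in electronic energy between the minima at the two ends of the path at ωB97M-V/def2-TZVP//B3LYP-D3(BJ)/def2-SVP in the gas phase: the isopropyl member, 25.5 kcal/mol, and the sec-butyl member, 25.5 kcal/mol, about the same; the cyclopropyl member, 26.6 kcal/mol, and the 1-hydroxypropan-2-yl member, 26.9 kcal/mol, and the 2-hydroxypropyl member, 26.9 kcal/mol, and the but-3-ynyl member, 26.9 kcal/mol, and the 2-oxoethyl member, 27.2 kcal/mol, and the propargyl member, 27.3 kcal/mol, and the 2-hydroxyethyl member, 27.6 kcal/mol, about the same.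

Does the reaction energy go along with the barrier here?

Among the nine members, in every pair that differs in both, the lower barrier in electronic energy above the minimum at the reactant end of the path at ωB97M-V/def2-TZVP//B3LYP-D3(BJ)/def2-SVP in the gas phase goes with the lower reaction energy between the minima at the two ends of the path; in ten further pairs the barrier differs though the reaction energy does not.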